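Bonds first, for this indolyl methyl ketone and iridium hydride complex: `C[C:4](c1cn(Cc2ccccc2)c2ccccc12)=[O:3].[IrH+:7]<-1<-2<-3<-45(<-[cH]6[cH]1[cH]2[cH]3[cH-]46)<-[NH2:1]CC[N:5]5S(=O)(=O)c1ccc(cc1)C>>C[C@H:4](c1cn(Cc2ccccc2)c2ccccc12)[OH:3].[Ir+:7]1<-2<-3<-4<-5(<-[cH]6[cH-]5[cH]2[cH]4[cH]36)[NH:1]CC[N:5]1S(=O)(=O)c1ccc(C)cc1`. As the drawing has it, C4-H7 and O3-H1 form, and Ir7-H7 and N1-H1 break. The step is a transfer of two hydrogens, one from iridium and one from nitrogen, to a carbonyl group. Arrows in the drawing mark atoms through which ligands lend electrons to the metal, and arrows from neighbouring carbons stand for one side-on hold. Energies and geometries were obtained with OrbMol v2 (a neural network potential). The ligands of Ir7 at the start include cyclopentadienyl and a tosylated ethylenediamine. H7 sits on Ir7, H1 sits on N1, and the ketone carbon C4 carries O3, a methyl group and an indole ring with a benzyl group on its nitrogen. The whole is neutral, as the charges drawn on the metal and on its ring cancel. The two molecules form a single complex at the start and at the end.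

The forecaster had the drawing, the kind of step, the method and a note on the starting form, but no number. The forecaster reasoned that the anionic ring and the sulfonamide nitrogen N5 pushed electron density onto the metal, making the hydride a strong donor, while coordination acidified the proton on N1 enough to pair with O3 in one concerted outer-sphere transfer. It expected a hydrogen bond from N1-H1 to O3 already in the first minimum, leaving no gain from association to soften the barrier. It judged the ketone a poor acceptor, as the indole nitrogen donates through the ring into the carbonyl like a vinylogous amide, and it reasoned that hydride addition destroyed this conjugation, pushing the barrier up and the step uphill. It saw little hindrance from the bare ring ligand and only a weak attractive contact with the aryl group. It expected an unsaturated amido complex, helped by nitrogen-to-metal donation, alongside an alcohol still held to N1, and it judged that the lost conjugation and metal-hydride bond outweighed the new bonds. For an uphill step, it reasoned that the transition state came somewhat late in hydride transfer, with the proton lagging behind.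

Now the calculation. OrbMol v2 aims to copy ωB97M-V/def2-TZVPD; a small network trained at that level on similar steps corrected its electronic energies. In the arrangement computed, the aromatic ring on C4 points away from the ring ligand of Ir7. Energies are gas-phase electronic energy, measured from the starting minimum. The step demands a climb of 29.5 kcal/mol to the saddle point. The barrier counts from a single arrangement and conformer of the partners, and a lower one is not ruled out. The second minimum sits 15.2 kcal/mol above the first, leaving 14.3 kcal/mol for the reverse step. The electronic energies hold no zero-point energy, and a hydrogen moves in this step. Scorecard for the energies: the forecast of 15.0 kcal/mol for the barrier turned out 14.5 kcal/mol too low. For end minus start the forecast stood at 9.0 kcal/mol, 6.2 kcal/mol too low.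

Geometry next, hydride first. Ir7-H7 is 1.59 Å in the first minimum and 1.83 Å in the transition structure. At the transition state C4-H7 is 1.25 Å, in the second minimum 1.10 Å. At the transition state the hydride lies nearer to carbon than to the metal but still bridges both, and the proton is on the move. At the transition state the angle Ir7-H7-C4 comes to 154°. Then the proton. In the first minimum N1-H1 is 1.02 Å, at the transition state 1.25 Å. O3-H1 is 0.97 Å in the second minimum. No length is given for O3-H1 at the saddle point, where the method is less certain. The remaining frame tells its part too. O3-C4 is 1.23 Å in the first minimum, 1.33 Å at the saddle point and 1.42 Å in the second minimum. Ir7-N1 is 2.15 Å in the first minimum, 2.07 Å at the saddle and 1.96 Å in the second minimum. Ir7-N5 is 2.07 Å in the transition structure, against 2.11 Å in the first minimum and 1.99 Å in the second minimum. Back to the forecast geometry. The guess of 1.50 Å for C4-H7 in the transition structure lay 0.25 Å too long. The guess for Ir7-H7 in the transition structure, 1.75 Å, lay 0.08 Å too short.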